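Notes to self, straight from the drawing `C[C@@:6]12[N:5]=[N:1][C@@H:10](C(c3cccs3)=[CH:8]1)[N:2]=[N:7]2>>C[c:6]1[n:5][n:1][cH:10]c(-c2cccs2)[cH:8]1.[N:2]#[N:7]`: a methyl group sits on C6, a hydrogen on C10, a hydrogen on C8, and a thienyl group, joined through the ring carbon next to sulfur, on the unlabelled carbon between C8 and C10.

The step drawn here, read from left to right, is a retro-Diels-Alder loss of dinitrogen from the bicyclic adduct of an azine and an alkyne.

The left side is one neutral molecule, `C[C@:6]12[CH:8]=C(c3cccs3)[C@H:10]([N:1]=[N:5]1)[N:2]=[N:7]2`, a bicycle with C6 and C10 as bridgeheads. Three two-atom bridges run between them: N5 and N1, C8 and the thienyl-bearing carbon, N7 and N2, each drawn with one double bond. C6 has three ring neighbours, N5, C8 and N7, plus its methyl group; C10 has N1, N2 and the thienyl-bearing carbon, plus its hydrogen. The right side has two neutral molecules. Take away the N7 and N2 bridge and the other two bridges are the six-membered pyridazine ring of `C[c:6]1[cH:8]c(-c2cccs2)[cH:10][n:1][n:5]1`, with N1 and N5 adjacent. The departed bridge is dinitrogen, `[N:2]#[N:7]`. Two bonds break, C6-N7 and N2-C10. No bond forms between atoms unjoined on the left. N7-N2, double on the left, is triple on the right. C6-N5, C6-C8 and C10-N1, single on the left, are ring bonds of the pyridazine on the right.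

The energies are electronic, in the gas phase; each reaction energy is taken between the separate, relaxed molecules of the two sides; the two levels differ in how the energy is computed, not in the structures: the geometries are those of B3LYP-D3(BJ)/def2-SVP. From B3LYP-D3(BJ)/def2-SVP to B3LYP-D3(BJ)/def2-TZVP this step's reaction energy goes from -58.9 kcal/mol to -63.0 kcal/mol; that is a shift of -4.1 kcal/mol. Within the class, over 54 counted steps, the median shift is -4.2 kcal/mol, with eight of ten between -4.8 kcal/mol and -4.0 kcal/mol; this step is among those counted and lies inside that span. On a further step of the class, take 4.2 kcal/mol off the value at B3LYP-D3(BJ)/def2-SVP, and the result estimates that step's reaction energy at B3LYP-D3(BJ)/def2-TZVP, with a margin of 0.6 kcal/mol (how far that span reaches from its median); such a margin covers the move from one level to the other and says nothing of the error left at the second. On this step: -58.9 kcal/mol less 4.2 kcal/mol gives -63.1 kcal/mol, where B3LYP-D3(BJ)/def2-TZVP gives -63.0 kcal/mol; the two values lie 0.1 kcal/mol apart, inside the margin; if the 4.2 kcal/mol is left out, the gap comes to 4.1 kcal/mol.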